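`CO[CH:5]=[C:4]=O.C[C:1](C)=[C:9]=O`

Two new bonds have to be made in this step: C5-C9 and C4-C1. C5-C4 drops to a single bond. C1-C9 drops to a single bond. The bonds marked for change end there, and each of the two molecules brings one carbon-carbon double bond into the reaction.

On the left stand `CO[CH:5]=[C:4]=O`, which carries a methoxy group on C5, and `C[C:1](C)=[C:9]=O`, which carries two methyl groups on C1. C5 joins C9, the carbonyl carbon of the second molecule, and C1 joins C4, the carbonyl carbon of the first. The product `COC1C(=O)C(C)(C)C1=O` has a four-membered carbon ring with two ketone groups.

As drawn, from left to right, this step is a [2+2] cycloaddition of two ketenes to a cyclobutane-1,3-dione.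

How high is the saddle point of this step? And when someone quotes "the barrier", which number do they mean, given that one saddle point can be described by several kinds of energy? The starting convention has to be fixed: what follows is electronic energy at ωB97M-V/def2-TZVP on geometries from B3LYP-D3(BJ)/def2-SVP in the gas phase wherever nothing else is named, with each barrier counted from the separated molecules.

On that footing, the calculation finds a barrier in electronic energy above the separated molecules at ωB97M-V/def2-TZVP//B3LYP-D3(BJ)/def2-SVP in the gas phase that comes to 17.5 kcal/mol.

What does the vibrational ground state do to this figure? With zero-point energy included, the same saddle point has a barrier in electronic energy with zero-point energy above the separated molecules at ωB97M-V/def2-TZVP//B3LYP-D3(BJ)/def2-SVP in the gas phase that comes to 18.4 kcal/mol.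

Enthalpy is the next kind of energy to ask about. For this step the computed value is a barrier in enthalpy above the separated molecules at ωB97M-V/def2-TZVP//B3LYP-D3(BJ)/def2-SVP in the gas phase that comes to 17.8 kcal/mol.

And how high does the saddle point stand once free energy is the measure? Here the calculation arrives at a barrier in free energy (harmonic, 1 atm) above the separated molecules at ωB97M-V/def2-TZVP//B3LYP-D3(BJ)/def2-SVP in the gas phase that comes to 30.7 kcal/mol. Seen as a shift, going from electronic energy to free energy (harmonic, 1 atm) at B3LYP-D3(BJ)/def2-SVP in the gas phase raises the barrier, counted from the separated molecules, by 13.2 kcal/mol.

That figure treats every vibration as harmonic, and the treatment of the softest vibrations is a further choice. In the treatment after Grimme, the entropy of each vibration lies between that of a harmonic oscillator and that of a free rotor, the softer the vibration the closer to the rotor, while zero-point energy and enthalpy stay harmonic. With the low modes handled that way, the saddle point has a barrier in free energy (low modes after Grimme, 1 atm) above the separated molecules at ωB97M-V/def2-TZVP//B3LYP-D3(BJ)/def2-SVP in the gas phase that comes to 31.1 kcal/mol.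

One question remains: what does the choice of standard state do? With harmonic vibrations and the other standard state, the calculation arrives at a barrier in free energy (harmonic, 1 M) above the separated molecules at ωB97M-V/def2-TZVP//B3LYP-D3(BJ)/def2-SVP in the gas phase that comes to 28.8 kcal/mol. With the low modes after Grimme and that same standard state, the figure is a barrier in free energy (low modes after Grimme, 1 M) above the separated molecules at ωB97M-V/def2-TZVP//B3LYP-D3(BJ)/def2-SVP in the gas phase that comes to 29.2 kcal/mol.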